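In `C/[CH:9]=[CH:7]/[CH2:6][CH2:1]/[CH:8]=[CH:3]/Oc1ccccc1>>C[C@@H:9]([CH:7]=[CH2:6])[C@H:3](Oc1ccccc1)[CH:8]=[CH2:1]`, the bond C9-C3 has to be made and the bond C6-C1 has to be broken. As drawn, from left to right, this step is a Cope rearrangement. The six carbons C9, C7, C6, C1, C8 and C3 form a chain in the reactant, with the double bonds C9-C7 and C8-C3 at its two ends and the single bond C6-C1 at its middle. The methyl group stands on C9 and the phenoxy group on C3, and these two carbons are the ends that join. In the same step, C9-C7 and C8-C3 drop to single bonds, and C7-C6 and C1-C8 rise to double bonds.

The saddle point of this step and the minima on both sides were optimised at B3LYP-D3(BJ)/def2-SVP in the gas phase. At the saddle point, the reacting atoms form a ring of six atoms in the boat shape. Every other level named below is a single point on those optimised structures. How high is the barrier at the optimisation level? What do the other levels give for it, and for the energy between the two ends of the step? How far does each barrier stand from the one at the optimisation level?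

Unless something else is named, barriers are counted from the reactant at its lowest located minimum and given in electronic energy, in the gas phase, at B3LYP-D3(BJ)/def2-SVP. The optimised structures carry a 42.2 kcal/mol barrier in electronic energy above the reactant at its lowest located minimum at B3LYP-D3(BJ)/def2-SVP in the gas phase. A first single point yields a 47.4 kcal/mol barrier in electronic energy above the reactant at its lowest located minimum at B3LYP/6-31G(d)//B3LYP-D3(BJ)/def2-SVP in the gas phase. A second yields a 50.9 kcal/mol barrier in electronic energy above the reactant at its lowest located minimum at ωB97X-D/def2-SVP//B3LYP-D3(BJ)/def2-SVP in the gas phase. A third yields a 50.1 kcal/mol barrier in electronic energy above the reactant at its lowest located minimum at ωB97M-V/def2-TZVP//B3LYP-D3(BJ)/def2-SVP in the gas phase.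

Now the two ends of the step, the chain with its central C6-C1 bond and the product with its C9-C3 bond. The optimised structures carry a 4.2 kcal/mol reaction energy in electronic energy between the reactant and the product, each at its lowest located minimum at B3LYP-D3(BJ)/def2-SVP in the gas phase. The first single point, taken on both ends, yields a 5.3 kcal/mol reaction energy in electronic energy between the reactant and the product, each at its lowest located minimum at B3LYP/6-31G(d)//B3LYP-D3(BJ)/def2-SVP in the gas phase. The second yields a 4.1 kcal/mol reaction energy in electronic energy between the reactant and the product, each at its lowest located minimum at ωB97X-D/def2-SVP//B3LYP-D3(BJ)/def2-SVP in the gas phase. The third yields a 2.4 kcal/mol reaction energy in electronic energy between the reactant and the product, each at its lowest located minimum at ωB97M-V/def2-TZVP//B3LYP-D3(BJ)/def2-SVP in the gas phase.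

What separates each single-point barrier from the barrier at the optimisation level? For the first single point, set against B3LYP-D3(BJ)/def2-SVP, B3LYP/6-31G(d)//B3LYP-D3(BJ)/def2-SVP raises the barrier, counted from the reactant at its lowest located minimum, by 5.2 kcal/mol; both barriers are in electronic energy in the gas phase. For the second, set against B3LYP-D3(BJ)/def2-SVP, ωB97X-D/def2-SVP//B3LYP-D3(BJ)/def2-SVP raises the barrier, counted from the reactant at its lowest located minimum, by 8.7 kcal/mol; both barriers are in electronic energy in the gas phase. For the third, set against B3LYP-D3(BJ)/def2-SVP, ωB97M-V/def2-TZVP//B3LYP-D3(BJ)/def2-SVP raises the barrier, counted from the reactant at its lowest located minimum, by 7.9 kcal/mol; both barriers are in electronic energy in the gas phase.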